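`FC(F)/[N:9]=[CH:2]/[CH:8]=[CH:4]\[O:5][SiH3:7]>>FC(F)[N:9](/[CH:2]=[CH:8]\[CH:4]=[O:5])[SiH3:7]`

`c1ccc(C/[N:9]=[CH:2]/[CH:8]=[CH:4]\[O:5][SiH3:7])cc1>>c1ccc(C[N:9]([SiH3:7])/[CH:2]=[CH:8]\[CH:4]=[O:5])cc1`

Each of the two reactions drawn here, read from left to right, is a 1,5-shift of a silyl group from oxygen to nitrogen.

Both reactions share one five-atom chain, N9, C2, C8, C4 and O5, with a silyl group on O5 at one end and a further group on N9 at the other. Each reactant is an imine at N9 and C2 and a silyl enol ether at C8, C4 and O5. In both the difluoromethyl member and the benzyl member, N9-Si7 forms and O5-Si7 breaks, and the silicon atom Si7 keeps its three hydrogens. Along the chain, N9-C2 drops to a single bond, C2-C8 rises to a double bond, C8-C4 drops to a single bond, and C4-O5 rises to a double bond. The one group that is changed stands directly on N9, an atom that takes up a new bond in this shift: the difluoromethyl member has there a carbon bearing two fluorine atoms and one hydrogen, the benzyl member a methylene carbon bearing a phenyl ring. None of this group's own bonds forms or breaks. Each product is an aldehyde, with C4 as its carbonyl carbon, and an enamine whose nitrogen N9 bears the silyl group and the changed group.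

Two barriers that lie 1.0 kcal/mol or less apart count as too close to call; every barrier below is an electronic energy in the gas phase; each structure is the one optimised at B3LYP-D3(BJ)/def2-SVP, whatever the level of its energy; for either member a barrier is the height above the reactant at its lowest located minimum.

The difluoromethyl member comes to a barrier of 4.5 kcal/mol at M06-2X/def2-TZVP, the benzyl member to one of 2.9 kcal/mol; between the two lies a gap of 1.6 kcal/mol, the benzyl member being the lower.

For the difluoromethyl member the barrier at ωB97M-V/def2-TZVP is 3.6 kcal/mol, for the benzyl member it is 2.4 kcal/mol: the two lie 1.2 kcal/mol apart, and the benzyl member has the lower barrier.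

With the change of level the difluoromethyl member's barrier moves by -0.9 kcal/mol and the benzyl member's by -0.5 kcal/mol; the gap, the benzyl member's barrier less the difluoromethyl member's, goes from -1.6 kcal/mol to -1.2 kcal/mol: a move of 0.4 kcal/mol.

Taking the counted pairs of the class together, 72 pairs of 62 reactions, the same change of level moves a barrier by 1.3 kcal/mol in the median and a pair's gap by 0.4 kcal/mol, sizes without sign; eight of ten gaps move by 0.7 kcal/mol or less; among the 51 pairs with a called gap at M06-2X/def2-TZVP the order is the same at ωB97M-V/def2-TZVP for 50, the other way round for none and too close to call for 1; the count holds this pair too.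

Should a further pair of this class come up, what the gap is at M06-2X/def2-TZVP serves as the estimate at ωB97M-V/def2-TZVP, and 0.7 kcal/mol is what eight of ten keep within; a single barrier is another matter: its median move, 1.3 kcal/mol, is at least twice the gap's, 0.4 kcal/mol; these numbers leave aside how near either level comes to the truth.

This pair's own move of the gap, 0.4 kcal/mol, lies within the 0.7 kcal/mol of eight in ten; the pair's order holds: the benzyl member has the lower barrier at M06-2X/def2-TZVP and at ωB97M-V/def2-TZVP.

How often such an estimate holds was counted on some computed cases of the class; for further cases it may hold less often.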